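`Fc1ccc(/[N:8]=[CH:2]/c2cc3ccsc3s2)cc1.C/[CH:11]=[CH:1]/[N:4]1CCC[C@@H]1[C:9](=O)[OH:6]`

At the saddle point of this step, does H6 stand on O6 or on N8, and how high does that saddle point lie? OrbMol v2, a neural network potential, gave the structures and energies.

The substrate and the propanal proline enamine are drawn here with their product, labels on the reacting atoms: `Fc1ccc(/[N:8]=[CH:2]/c2cc3ccsc3s2)cc1.C/[CH:11]=[CH:1]/[N:4]1CCC[C@@H]1[C:9](=O)[OH:6]>>C[C@H:11]([C@@H:2](c1cc2ccsc2s1)[NH:8]c1ccc(F)cc1)/[CH:1]=[N+:4]1\CCC[C@@H]1[C:9](=O)[O-:6]`

Read left to right, it is an addition of a proline enamine to an imine.

Which bonds have to form and which have to break? Comparing the two sides, two bonds form, C2-C11 and N8-H6, and one bond breaks, H6-O6. H6 stands on O6 in the reactants and on N8 in the product.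

What else differs between the drawn sides? In the reactants, C1 and C11 share the double bond of the enamine, with N4 on C1, and N8 and C2 share the double bond of the substrate. In the product, C1-C11 drops to a single bond, N4-C1 rises to a double bond and N8-C2 drops to a single bond. The product is drawn with a positive formal charge on N4 and a negative formal charge on O6.

Which groups sit on the reacting atoms? C2 carries a hydrogen and a fused ring system with two sulfur atoms. N8 carries a fluorophenyl ring. C11 carries a methyl group. The enamine nitrogen belongs to a five-membered ring, and a ring carbon bears the acid group, to which C9, O6 and H6 belong.

Now the question of H6, and of the new carbon-carbon bond. The transition state shows lengths of 2.24 Å for C2-C11 and 1.04 Å for N8-H6 and 1.70 Å for H6-O6 at the transition state. Beside these lengths stand a C2-C11 distance of 1.59 Å at the product end of the path and an N8-H6 distance of 1.02 Å. For the breaking bond, the comparison is an H6-O6 distance of 0.98 Å at the reactant end of the path.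

What do the bonds look like when each is given a bond order? In this text, GFN2-xTB supplied the Wiberg bond orders. The three bonds that form or break have a C2-C11 bond order of 0.30 at the transition state, an N8-H6 bond order of 0.83 and an H6-O6 bond order of 0.07. Around the enamine unit the calculation finds a C1-C11 bond order of 1.40 and an N4-C1 bond order of 1.40. The substrate's former double bond has an N8-C2 bond order of 1.32. In the acid group, the computed structure has an O6-C9 bond order of 1.43.

That leaves the energy.

For the energies, numbers mean electronic energy, gas phase, with barriers from the separated molecules, where nothing else is named.

How high is the saddle point? The step has a 1.2 kcal/mol barrier above the separated molecules. Only one starting conformer was followed. The energy of the saddle point was lowered by three tenths of a kcal/mol, a correction fitted to DFT for this class.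

A second figure stands beside it, a 13.7 kcal/mol barrier above the complex of the two partners.

Counted from the complex of the two partners the barrier is 12.5 kcal/mol higher than counted from the separated molecules.

And how do the two sides of the step compare? The calculation assigns the drawn step a reaction energy of -14.0 kcal/mol between the separate, relaxed molecules of the two sides. The potential's model is ωB97M-V/def2-TZVPD.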